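The alkene `C[C:3](CO)=[CH2:7]` carries a methyl group and a hydroxymethyl group on C3, and its other end, C7, is a bare methylene. The nitrile imine `[CH:9]#[N+:1][NH-:4]` has one hydrogen on C9 and one on N4, with a formal plus charge on N1 and a formal minus charge on N4. The two molecules give `C[C@@:3]1(CO)[NH:4][N:1]=[CH:9][CH2:7]1`. The step drawn here, read from left to right, is a 1,3-dipolar cycloaddition of a nitrile imine to an alkene. The product is a neutral five-membered ring of C3, N4, N1, C9 and C7, with its two nitrogens side by side and no formal charges. C9-C7 and N4-C3 are the two new bonds: the methylene carbon is now bonded to C9, and the carbon with the two groups to N4. No bond breaks outright. C7-C3 drops to a single bond. C9-N1, triple in the nitrile imine, is double in the ring. C3 now has four different neighbours and is drawn as one configuration.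

The geometries come from B3LYP-D3(BJ)/def2-SVP and stay the same at both levels; each reaction energy is taken between the separate, relaxed molecules of the two sides; the energies are electronic, in the gas phase. From B3LYP/def2-SVP to B3LYP-D3(BJ)/def2-SVP this step's reaction energy goes from -59.1 kcal/mol to -65.2 kcal/mol: a shift of -6.1 kcal/mol. Over 323 counted steps of this class, shifts run from -9.2 kcal/mol to -5.6 kcal/mol in eight cases of ten, with a median of -7.1 kcal/mol; this step is among those counted and lies inside that span. With a further step of this class in hand, take 7.1 kcal/mol off its reaction energy at B3LYP/def2-SVP to estimate the one at B3LYP-D3(BJ)/def2-SVP, give or take 2.1 kcal/mol, that span's farthest reach from its median; what the margin covers is the shift's spread among the counted steps, not the error of either level. For this step the rule yields -59.1 kcal/mol less 7.1 kcal/mol, that is -66.2 kcal/mol; at B3LYP-D3(BJ)/def2-SVP the calculation gives -65.2 kcal/mol, a gap of 1.0 kcal/mol, inside the margin.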